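Two structures and one arrow: the forecaster reasoned from nothing else. I write them down: `C/[N:9]=[C:2](C)/[CH:4]=[C:6](/c1ccc(Cl)cc1)[CH3:8]>>C[NH:9]/[C:2](C)=[CH:4]\[C:6](c1ccc(Cl)cc1)=[CH2:8]`.

The forecaster reasoned that one hydrogen should travel from carbon to nitrogen inside one molecule. I read the chain for myself. C8 is a methyl carbon and holds H8. C8 sits on C6. C6 also bears the chlorophenyl ring. C6 is double-bonded to C4. C4 is single-bonded to C2, which carries a methyl group. C2 is double-bonded to N9, and N9 carries a methyl group too.

I commit to the bonds. H8-N9 forms. H8-C8 breaks. In the drawing, C8-C6 rises to a double bond and C4-C2 rises to a double bond. C6-C4 drops to a single bond and C2-N9 drops to a single bond.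

As drawn, from left to right, this step is a [1,5] sigmatropic shift of hydrogen from a methyl group, cis to the imine carbon and facing the lone pair of nitrogen, to the nitrogen of a 1-azadiene, giving a dienamine.

Now the height of the barrier. It expected the cost to lie in sharing the hydrogen between two centres while the pi system rearranged. The forecaster judged the methyl groups electronically mild. It reasoned that the aryl group on C6 would conjugate with the new double bond to C8 in the product. The forecaster thought that nitrogen as the receiving atom would help the bridging hydrogen. It expected a barrier somewhat below that of the all-carbon diene.

Next, the lengths and the place of the saddle point. It reasoned that both ends were conjugated systems of similar stabilisation, so the saddle point should sit near the middle of the path. The hydrogen should be almost equally shared. The forecaster reasoned that a bond shorter at equilibrium should stay slightly shorter at the saddle point. That should put H8-N9 a little inside H8-C8.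

That is the forecast. I turn to the calculation and go through it one item at a time. I need its terms. The setting, unless another is named: electronic energy, B3LYP-D3(BJ)/def2-TZVP//B3LYP-D3(BJ)/def2-SVP, the gas phase, with a barrier measured from the minimum at the reactant end of the path.

The climb comes out as a 23.4 kcal/mol barrier at B3LYP-D3(BJ)/def2-TZVP//B3LYP-D3(BJ)/def2-SVP in the gas phase, in electronic energy, above the minimum at the reactant end of the path. The blind forecast of 32.0 kcal/mol for the barrier in electronic energy above the minimum at the reactant end of the path at B3LYP-D3(BJ)/def2-TZVP//B3LYP-D3(BJ)/def2-SVP in the gas phase was 8.6 kcal/mol too high.

Between the two ends, the calculation has a reaction energy of 0.6 kcal/mol at B3LYP-D3(BJ)/def2-TZVP//B3LYP-D3(BJ)/def2-SVP in the gas phase, in electronic energy, between the minima at the two ends of the path.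

Now the moving hydrogen. I begin with the bond that breaks, which has H8-C8 at 1.10 Å at the reactant end of the path. Then comes H8-C8 at 1.38 Å at the transition state. The forecast of 1.39 Å for H8-C8 was 0.01 Å too long, which counts as a hit.

The bond that forms shows H8-N9 at 1.32 Å. The forecast of 1.35 Å for H8-N9 was 0.03 Å too long, which counts as a hit. Its final value is H8-N9 at 1.02 Å at the product end of the path.

Lengths are one measure. Bond orders and charges are the other. By bond order is meant the Wiberg bond order in the IAO basis, by charge the IAO charge, at B3LYP-D3(BJ)/def2-SVP.

The moving hydrogen holds an H8-N9 bond order of 0.44 at the transition state and an H8-C8 bond order of 0.45. I go along the chain from the carbon end. It has a C8-C6 bond order of 1.29 and a C4-C2 bond order of 1.30. The remaining pair stands at a C6-C4 bond order of 1.44 and a C2-N9 bond order of 1.51.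

Charges go in pairs, each atom at both points. The hydrogen has 0.17 e on H8 at the reactant end of the path, then 0.21 e on H8 at the transition state. The carbon it leaves has -0.40 e on C8 at the reactant end of the path, then -0.47 e on C8 at the transition state. The nitrogen it reaches has -0.30 e on N9 at the reactant end of the path, then -0.28 e on N9 at the transition state.

What remains is the look of the path. Along the path the bonds change in one stage. How far have the two bonds come? H8-C8 has covered 52% of the way to its product bond order at the transition state. H8-N9 has covered 49% of the way to its product bond order. The two forming and breaking bonds have made 51% of their change in bond order on average. I note a synchronicity of 0.96 at the transition state. H8-C8 and H8-N9 are about equally far along at the transition state.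

The blind forecast that the transition state would be central holds: the saddle point is central.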